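`[CH:1]#[N+:6][O-:8].O=C1CCC[C:5](Cl)=[CH:9]1`

Both reactions use the same ring partner, `O=C1[CH:9]=[C:5](Cl)CCC1`, a six-membered enone whose carbon-carbon double bond C9-C5 carries a chlorine atom on C5 and lies next to the carbonyl group at C9. Both also use a three-atom partner built from C1, N6 and O8, with a formal positive charge on N6 and a formal negative charge on O8. In each case C1 is joined to C9 and O8 to C5, and the reacting atoms form a ring of five atoms at the transition state. The bond C9-C5 drops to a single bond and the triple bond C1-N6 to a double bond in the drawn product, and the five-membered ring of the product is fused to the six-membered one.

The one change is the group on C1. The hydrogen member uses `[CH:1]#[N+:6][O-:8]` and gives `O=C1CCC[C@@:5]2(Cl)[O:8][N:6]=[CH:1][C@@H:9]12`; the chloro member uses `[O-:8][N+:6]#[C:1]Cl` and gives `O=C1CCC[C@:5]2(Cl)[O:8][N:6]=[C:1](Cl)[C@H:9]12`. The varied group therefore sits directly on an atom that receives a new bond, at one end of C1-C9, and two atoms away from O8. What does a chlorine atom on C1 do to the barrier? Does it alter the charge on the carbon atom that bears it? Does it reach the other end of the three-atom partner, and where does the step end?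

Energies are needed at this point: the level is ωB97M-V/def2-TZVP//B3LYP-D3(BJ)/def2-SVP in the gas phase and the energies are given in electronic energy, unless something else is named; a barrier is counted from the separated molecules. According to the calculation, from the hydrogen member to the chloro member the barrier in electronic energy above the separated molecules at ωB97M-V/def2-TZVP//B3LYP-D3(BJ)/def2-SVP in the gas phase goes down by 5.2 kcal/mol, from 13.4 kcal/mol to 8.2 kcal/mol.

The transition states are taken next, and for them bond orders are Wiberg bond orders in the IAO basis and charges are IAO charges, at B3LYP-D3(BJ)/def2-SVP. The atom to ask about at the outset is C1, the bearer of the varied group. In the optimised structures, the charge on C1 at the transition state of the chloro member, -0.04 e, is more positive than that at the transition state of the hydrogen member, -0.11 e. The remaining reacting atoms, O8, C9 and C5, and the progress of the forming bonds C1-C9 and O8-C5 can be treated in one statement: the two members are about the same in the mean share of their change in bond order that the two forming bonds have made, the charge on O8, the charge on C9, the charge on C5 and the synchronicity, all at the transition state. As for the place of the saddle point along the path, the transition state is early in both members.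

Where does each step end? For the two bicyclic products, the reaction energy in electronic energy between the separate, relaxed molecules of the two sides at ωB97M-V/def2-TZVP//B3LYP-D3(BJ)/def2-SVP in the gas phase for the chloro member, -57.3 kcal/mol, is lower than that for the hydrogen member, -47.5 kcal/mol.

How does the effect of the chlorine atom look when the energies are taken at the level of the geometries themselves? There, the barrier in electronic energy above the separated molecules at B3LYP-D3(BJ)/def2-SVP in the gas phase for the chloro member, 3.5 kcal/mol, is lower than that for the hydrogen member, 9.5 kcal/mol.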